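In `COC[N:1]=[N+:5]=[N-:8]` the labelled nitrogen N1 carries a methoxymethyl group, while N8 is the free end of the azide and N5 sits between them. In `NC(=O)[CH:2]=[CH2:6]` the alkene carbon C2 bears the primary amide group and C6 is an unsubstituted methylene end. In the product `COC[N:1]1[N:5]=[N:8][C@H:2](C(N)=O)[CH2:6]1` the bonds N1-C6 and N8-C2 are new bonds, and C6-C2 and N1-N5 each drop to a single bond. The reacting atoms form a ring of five atoms at the transition state, where the amide carbonyl group is s-cis to the reacting C6-C2 double bond.

The forecaster reasoned that the linear azide would have to bend and the alkene carbons would have to pyramidalise before bonding becomes strong. It thought that the amide group would ease this cost somewhat but not dramatically. The methoxymethyl group was expected to help only mildly. For the reaction energy, the forecaster argued that pi bonds of alkene and azide would be traded for two sigma bonds, so the step should release energy clearly.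

To quote a height, a convention is needed: the level is ωB97M-V/def2-TZVP//B3LYP-D3(BJ)/def2-SVP in the gas phase and the energies are given in electronic energy, unless something else is named; a barrier is counted from the separated molecules. For the saddle point the calculation gives a 13.7 kcal/mol barrier in electronic energy above the separated molecules at ωB97M-V/def2-TZVP//B3LYP-D3(BJ)/def2-SVP in the gas phase. Concerning this height, the blind forecast of 20.5 kcal/mol for the barrier in electronic energy above the separated molecules at ωB97M-V/def2-TZVP//B3LYP-D3(BJ)/def2-SVP in the gas phase lies 6.8 kcal/mol over the calculated value. The two sides are separated by a -34.4 kcal/mol reaction energy in electronic energy between the separate, relaxed molecules of the two sides at ωB97M-V/def2-TZVP//B3LYP-D3(BJ)/def2-SVP in the gas phase. The blind forecast of -26.0 kcal/mol for the reaction energy in electronic energy between the separate, relaxed molecules of the two sides at ωB97M-V/def2-TZVP//B3LYP-D3(BJ)/def2-SVP in the gas phase lies 8.4 kcal/mol over the calculated value.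

The same saddle point carries other numbers once the kind of energy is changed. Zero-point energy is the vibrational energy that a molecule keeps even in its lowest vibrational state. With this term included, the result is a 15.3 kcal/mol barrier in electronic energy with zero-point energy above the separated molecules at ωB97M-V/def2-TZVP//B3LYP-D3(BJ)/def2-SVP in the gas phase. For the thermal terms that lead to enthalpy, going from electronic energy to enthalpy at B3LYP-D3(BJ)/def2-SVP in the gas phase moves the barrier, counted from the separated molecules, by 0.8 kcal/mol, which counts as about the same. The step to free energy is of another size: going from electronic energy to free energy (harmonic, 1 atm) at B3LYP-D3(BJ)/def2-SVP in the gas phase raises the barrier, counted from the separated molecules, by 15.1 kcal/mol. This leaves a 28.8 kcal/mol barrier in free energy (harmonic, 1 atm) above the separated molecules at ωB97M-V/def2-TZVP//B3LYP-D3(BJ)/def2-SVP in the gas phase. When the low modes are treated after Grimme, the saddle point has a 29.1 kcal/mol barrier in free energy (low modes after Grimme, 1 atm) above the separated molecules at ωB97M-V/def2-TZVP//B3LYP-D3(BJ)/def2-SVP in the gas phase. The standard state is the remaining choice, and with the low modes treated the same way it yields a 27.2 kcal/mol barrier in free energy (low modes after Grimme, 1 M) above the separated molecules at ωB97M-V/def2-TZVP//B3LYP-D3(BJ)/def2-SVP in the gas phase.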